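A: Begin with what the forecaster could see: the two drawn structures, the bonds that change, the method and the medium. It saw no energy, no length and no bond order from the calculation.

B: And the structures themselves?

A: The reactant is `C[C:1](N[C:6](=O)[NH2:8])=[CH2:9]`, an open chain. C1 carries a methyl group, the methylene end C9 and a nitrogen that links it to the carbonyl carbon C6. C6 in turn carries the amino nitrogen N8. The product is `C[C:1]1([CH2:9][NH2:8])N[C:6]1=O`, a ring of three atoms made of C1, the linking nitrogen and C6, with an aminomethyl group standing on C1.

B: So which bonds have to move?

A: C6-C1 forms, and that closes the small ring. N8-C9 forms as well. C6-N8 breaks. C1-C9 drops to a single bond. The reacting atoms C1, C9, N8 and C6 form a ring of four atoms at the saddle point.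

B: What did the forecaster make of that?

A: The forecaster reasoned that the reactant gives up the conjugation of its alkene with the urea nitrogen and the delocalisation within the urea unit. It reasoned that the product offers in exchange only a tight ring holding a carbonyl group. The forecaster argued that the amino group must leave a stabilised carbonyl carbon, and that it would land on a carbon with nothing electrophilic about it. The reaction should therefore cost a great deal of energy. From that the forecaster inferred a late transition state, which should have its new bonds already advanced. It expected both new bonds to be still stretched beyond their final values, with N8-C9 expected to be the longer of the two. The barrier should stand above that of ordinary pericyclic shifts, since the forecaster thought the cost of the small ring would be paid by the time the saddle point is reached.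

B: Then the geometry. How close are the carbonyl carbon and C1 at the saddle point?

A: The optimised structure has C6-C1 at 1.73 Å at the transition state, against C6-C1 at 1.49 Å at the product end of the path. The blind forecast of 1.95 Å for C6-C1 at the transition state was 0.22 Å too long.

B: And the migrating nitrogen?

A: There the saddle point shows N8-C9 at 1.84 Å, and the finished bond is N8-C9 at 1.45 Å at the product end of the path. For this second contact, the blind forecast of 2.00 Å for N8-C9 at the transition state was 0.16 Å too long.

B: What of the bond that N8 is leaving?

A: The calculation finds C6-N8 at 1.37 Å at the reactant end of the path and C6-N8 at 1.54 Å at the transition state.

B: Lengths are one gauge. How far have the bonds come electronically?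

A: A word on the gauge: bond orders are Wiberg bond orders in the IAO basis and charges are IAO charges, at B3LYP-D3(BJ)/def2-SVP. By that gauge C6-C1 has covered 53% of the way to its product bond order at the transition state, and N8-C9 has covered 55% of the way to its product bond order. For the breaking bond, C6-N8 has covered 30% of the way to its product bond order.

B: And the average over the three?

A: The three forming and breaking bonds have made 46% of their change in bond order on average. On where that places the saddle point along the path: the blind forecast that the transition state would be late does not hold: this is a central transition state.

B: Is it a proper saddle point, and which atoms move in it?

A: It has a single imaginary frequency of 720i cm-1. In that motion N8-C9 makes up 62% of the stretching of the three forming and breaking bonds in the imaginary mode, while C6-N8 makes up 4% of the stretching of the three forming and breaking bonds in the imaginary mode. Also, the path runs in one stage.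

B: Now the energies. What is the convention?

A: Here what follows is electronic energy at ωB97M-V/def2-TZVP on geometries from B3LYP-D3(BJ)/def2-SVP in the gas phase wherever nothing else is named, with each barrier counted from the minimum at the reactant end of the path.

B: How does the product end compare with the reactant end?

A: The computed profile has a reaction energy of 43.4 kcal/mol in electronic energy between the minima at the two ends of the path at ωB97M-V/def2-TZVP//B3LYP-D3(BJ)/def2-SVP in the gas phase.

B: And the height of the climb?

A: The saddle point stands at a barrier of 88.8 kcal/mol in electronic energy above the minimum at the reactant end of the path at ωB97M-V/def2-TZVP//B3LYP-D3(BJ)/def2-SVP in the gas phase. The blind forecast of 78.0 kcal/mol for the barrier in electronic energy above the minimum at the reactant end of the path at ωB97M-V/def2-TZVP//B3LYP-D3(BJ)/def2-SVP in the gas phase was 10.8 kcal/mol too low.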